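Two substituents can be read off the step as drawn, `CN(C)C(=O)[C:11]1=[CH:4][C@@H:7]2[C:10](C)=[CH:2][C@H:3]1[C:9](=O)[O:1]2>>CN(C)C(=O)[c:11]1[cH:3][cH:2][c:10](C)[cH:7][cH:4]1.O=[C:9]=[O:1]`: a dimethylamide group on C11 and a methyl group on C10. The step drawn here, read from left to right, is a retro-Diels-Alder loss of carbon dioxide from the bicyclic adduct of a 2-pyrone and an alkyne.

The reactant `C[C:10]1=[CH:2][C@H:3]2[C:9](=O)[O:1][C@@H:7]1[CH:4]=[C:11]2C(=O)N(C)C` is bicyclic, with C3 and C7 as its bridgeheads. Each bridgehead carries one hydrogen and is drawn as a stereocentre. Three bridges of two atoms each join C3 to C7: C11 and C4, C2 and C10, and C9 and O1. Two of these bridges are carbon-carbon double bonds, C11-C4 and C2-C10. The remaining one is a lactone unit, in which C9 carries the carbonyl oxygen and O1 is the ring oxygen. C3 is bonded to C9, and C7 is bonded to O1.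

The substituents stand next to the bridgeheads and on neither of them. C11, which bears the dimethylamide group, is a neighbour of C3. C10, which bears the methyl group, is a neighbour of C7. The partners in the two double bonds, C4 and C2, each carry one hydrogen.

Two bonds break in this step: C3-C9, between two carbons, and C7-O1, between carbon and oxygen. No bond forms as drawn. The departing unit holds C9, O1 and the carbonyl oxygen, and it leaves as `O=[C:9]=[O:1]`, in which O1-C9 rises to a double bond.

The six carbons C3, C11, C4, C7, C10 and C2 make up a six-membered ring in the reactant, and they stay bonded in that ring throughout. In the product `C[c:10]1[cH:2][cH:3][c:11](C(=O)N(C)C)[cH:4][cH:7]1` this ring is a benzene ring, with the dimethylamide group on C11 and the methyl group on C10 at opposite positions. C3, C2, C7 and C4 each keep their hydrogen, and the product has no stereocentre. C3-C2, C3-C11, C10-C7 and C7-C4 are drawn single in the reactant and gain double-bond character in the benzene ring. C2-C10 and C11-C4 are drawn double in the reactant and stand as ring bonds of that same benzene ring in the product.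

A bond's progress is the share made of its change in Wiberg bond order from end to end of the path; the energies, electronic, in the gas phase, at B3LYP-D3(BJ)/def2-SVP, count from the minimum at the reactant end of the path. 15.5 kcal/mol up to the saddle point, -50.2 kcal/mol from end to end of the path. The saddle point in numbers: C3-C9 1.72 Å (bond order 0.68) and C7-O1 1.95 Å (bond order 0.44). On the mean the two breaking bonds have come 38% of their way at the saddle point; the 372 steps of its class computed alike show a median of 39%, eight of ten between 36% and 41%: this step lies inside that span. Cut in two at their median reaction energy, -53.4 kcal/mol, these steps stand so: the more downhill half has its saddle points at a median of 39%, the other half at 39%: within a point of each other: in this class the two halves do not part; this step is of the less downhill half. Its class beside two others computed alike, in the order of their median reaction energies; each gives that median and the median of how far the bonds have come at the saddle points: this step's class, 372 steps: -53.4 kcal/mol, 39%; a retro-Diels-Alder loss of dinitrogen from a 3,6-dihydropyridazine to a diene, 337 steps: -31.5 kcal/mol, 39%; a four-centre beta-elimination of a 2-substituted ethylsilane, 117 steps: -7.2 kcal/mol, 54%. In 0 of every 100 steps of this step's class the bond that stands in C3-C9's place is further along at the saddle point than the one in C7-O1's, in 83 the other way round; in 17 the two are level or no call can be made; in this step C7-O1 is the further along. Within 3 points of the median of this step's class: there lie eight of ten or more of its steps, and so much a next step of the class has to allow for.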